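On seeing `[H]/[N:4]=[C:1](/C[CH2:3][CH2:2][CH3:7])NO` set beside `[NH2:4][C:1]1(NO)C[CH2:3]1` and `C=C`, the forecaster thought of a fragmentation run in a single concerted event, akin to a retro-ene process. To the forecaster, the carbon-nitrogen double bond of the reactant was the acceptor of the hydrogen. The forecaster reasoned that the electrons freed at C3 would go into a new sigma bond to C1 and not into a pi bond.

The structures as drawn set the task. A hydrogen, H7, sits on the terminal methyl carbon C7 of the butyl chain. In the products it sits on N4. Along the way C7-H7 breaks, N4-H7 forms, C3-C2 breaks, and C3-C1 forms. The last of these closes a three-membered carbon ring that carries both the amino group and the hydroxylamino group on C1. The atoms C2 and C7 leave as the second product.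

For the barrier, the forecaster argued from several costs at once. It reasoned that the chain would have to bend until C7 reaches N4 while C3 reaches C1. It expected a further price for giving up the pi bond between C1 and N4. The forecaster judged the methyl hydrogen to be unactivated, and it thought that making a three-membered ring would add to the climb. The forecaster assumed that the hydroxylamino group and the nitrogen lone pairs would bring no relief, since it pictured no charge developing where they could spread it. The barrier was therefore expected to stand above the values usual for pericyclic steps.

For the geometry, the forecaster reasoned that C3-C2 should be stretched but still partly intact at the saddle point, since it thought that the alkene would be complete only once the hydrogen has left C7. The forecaster thought the hydrogen transfer would be the most advanced part of the event. It therefore expected an N4-H7 distance somewhat beyond that of a finished bond. With breaking and ring closure pictured as both midway, the forecaster judged that the transition state would be central.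

Now to the calculated structure. The reacting atoms form a ring of six atoms at the saddle point, and the path has a single stage. For reference, the chain bond starts with C3-C2 measuring 1.53 Å at the reactant end of the path. At the saddle point the optimised geometry has C3-C2 measuring 2.23 Å at the transition state. On this carbon-carbon distance, the forecast of 2.15 Å for C3-C2 came out 0.08 Å too short, which counts as a hit.

The hydrogen in flight comes next. The calculation finds N4-H7 measuring 1.13 Å, against N4-H7 measuring 1.02 Å at the product end of the path. The blind forecast of 1.35 Å for N4-H7 at the transition state came out 0.22 Å too long. The bond that this hydrogen is leaving shows C7-H7 measuring 1.63 Å, and the ring-closing contact shows C3-C1 measuring 2.10 Å.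

Lengths alone do not say how far each bond has changed, and for that a convention is needed: by bond order is meant the Wiberg bond order in the IAO basis, by charge the IAO charge, at B3LYP-D3(BJ)/def2-SVP. For the two bonds to the hydrogen, C7-H7 stands at 75% of its change in bond order at the transition state, and N4-H7 stands at 71% of its change in bond order. For the two carbon-carbon bonds, C3-C2 stands at 56% of its change in bond order, and C3-C1 stands at 38% of its change in bond order. Comparing hydrogen transfer with ring closure, N4-H7 is further along than C3-C1 at the transition state. The same analysis yields a synchronicity of 0.86 at the transition state, and on average the four forming and breaking bonds stand at 60% of their change in bond order at the transition state. As to where the saddle point lies along the path, the blind forecast that the transition state would be central holds: this is a central transition state.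

The energies remain. By convention, energies are given in electronic energy at M06-2X/def2-TZVP//B3LYP-D3(BJ)/def2-SVP in the gas phase, unless something else is named, and a barrier is counted from the minimum at the reactant end of the path. The products come out with a 38.8 kcal/mol reaction energy in electronic energy between the minima at the two ends of the path at M06-2X/def2-TZVP//B3LYP-D3(BJ)/def2-SVP in the gas phase. The climb to the saddle point amounts to a 97.5 kcal/mol barrier in electronic energy above the minimum at the reactant end of the path at M06-2X/def2-TZVP//B3LYP-D3(BJ)/def2-SVP in the gas phase. The blind forecast of 78.0 kcal/mol for the barrier in electronic energy above the minimum at the reactant end of the path at M06-2X/def2-TZVP//B3LYP-D3(BJ)/def2-SVP in the gas phase came out 19.5 kcal/mol too low.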